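Let us read the drawing before anything else. The reactant is `C[CH:9](C)[NH:1][CH2:3][NH2:5]`. C9 carries two methyl groups, the hydrogen H9 and the nitrogen N1. N1 is bonded on its other side to the methylene carbon C3, and C3 in turn bears the terminal amino nitrogen N5. So C3 sits between two nitrogens, and H9 sits at the other end of the chain from N5. The products are `C[C-:9](C)[NH+:1]=[CH2:3]` and ammonia, `[NH3:5]`. In the drawn product C9 has a formal negative charge and N1 a formal positive one, with a double bond from N1 to C3.

Which bonds must change? C3-N5 breaks. C9-H9 breaks. N5-H9 forms. If we trace C9, N1, C3, N5 and H9 round, the reacting atoms close a ring of five.

Now, what would one expect from the drawing alone? A forecaster who saw only the structures reasoned that the lone pair on N1 would push N5 off C3, so that the carbon-nitrogen cleavage should open the sequence. It reasoned that H9 would become acidic enough to be taken by the leaving nitrogen only once positive character had built up on N1. The forecaster pictured a single transition state but a path that would run in two recognizable stages. The forecaster argued that a charge-separated product in vacuum should lie high in energy, so that the transition state should be late. It thought that this cost and the poor acidity of the hydrogen on C9 would decide the height of the barrier.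

Let us walk the path and look. Two conventions before we start: the bond orders are of Wiberg's kind, in the IAO basis and the charges are IAO charges. For the energies, barriers are counted from the minimum at the reactant end of the path; unless something else is named they are given in electronic energy, in the gas phase, at B3LYP-D3(BJ)/def2-SVP.

We stop on the way up and ask where the three changing bonds stand: at 49% of the stretch of the path in which the bonds change the electronic energy at B3LYP-D3(BJ)/def2-SVP in the gas phase is 61.7 kcal/mol above the minimum at the reactant end of the path, with N5-H9 at 1.77 Å (bond order 0.12), C9-H9 at 1.10 Å (0.81), C3-N5 at 2.40 Å (0.62).

Where is the top? The calculation puts the transition state lies at 69% of the stretch of the path in which the bonds change. For the climb to that point it gives a barrier of 72.0 kcal/mol in electronic energy above the minimum at the reactant end of the path at B3LYP-D3(BJ)/def2-SVP in the gas phase. On the same geometries the second method gives a barrier of 79.9 kcal/mol in electronic energy above the minimum at the reactant end of the path at ωB97M-V/def2-TZVP//B3LYP-D3(BJ)/def2-SVP in the gas phase. On the height: the blind forecast of 54.0 kcal/mol for the barrier in electronic energy above the minimum at the reactant end of the path at B3LYP-D3(BJ)/def2-SVP in the gas phase came out 18.0 kcal/mol too low.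

On the position of the saddle point: the blind forecast that the transition state would be late does not hold: judged by how far the bond changes have come, the transition state is central.

What to look at next is H9, between C9 and N5, just beyond the top: at 75% of the stretch of the path in which the bonds change the electronic energy at B3LYP-D3(BJ)/def2-SVP in the gas phase is 65.5 kcal/mol above the minimum at the reactant end of the path, with N5-H9 at 1.15 Å (bond order 0.70), C9-H9 at 1.56 Å (0.23), C3-N5 at 2.60 Å (0.17).

How do the two bonds to H9 relate? The calculation finds that along the path C9-H9 and N5-H9 change together. For the carbon-nitrogen bond we can add that C3-N5 reaches half of its change at 62% of the stretch of the path in which the bonds change, while N5-H9 reaches half of its change at 70% of that stretch.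

On the sequence: the blind forecast that C3-N5 would change before N5-H9 along the path has the numbers leaning for it: they put C3-N5 ahead, though not by enough on every measure for a firm call.

On the shape of the path: the forecast that the path would run in two stages does not hold: along the path the bonds change in one stage.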